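Question: for the fragmentation of `C[c:1]1[cH:5][o:6][n:9][n:7]1` into `C#CC` and `[N-]=[N+]=O`, how high is the barrier, how long are the two breaking bonds at the saddle point, and where on the path does the saddle point lie?

The forecaster thought at once of a ring that comes apart in a single cyclic motion, the reverse of an addition of a three-atom fragment across a triple bond. The drawn structures give the frame for that thought. The ring has five atoms: C1, N7, N9, O6 and C5. C1 carries the methyl group and C5 carries a hydrogen. On the way to the products C1-N7 breaks and C5-O6 breaks. The two carbons leave as the alkyne. N9 stays between N7 and O6 in the linear fragment.

On the energy, the forecaster reasoned that the ring should hold together poorly, and it reasoned that the nitrogen-oxygen bond inside the ring would be weak. It expected the linear fragment and the new triple bond to be stable enough to pull the step along. The forecaster argued that cutting two bonds of a cyclic sextet would still cost real energy, so it guessed a barrier of middling height.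

On the geometry, the forecaster judged the carbon-oxygen bond to be the weaker and more polar of the two, so it expected that bond to be stretched further at the saddle point. The methyl group was thought to support positive character on its carbon, and the carbon-nitrogen bond was expected to stretch somewhat less. With both bonds expected to be stretched beyond their ring values, the forecaster concluded that the transition state would be central.

Now the calculation, beginning with the geometry. In the ring it gives a C1-N7 distance of 1.38 Å at the reactant end of the path and a C5-O6 distance of 1.33 Å. At the saddle point it gives C1-N7 at 2.05 Å and C5-O6 at 2.11 Å at the transition state, with the reacting atoms still arranged as a ring of five. The course of the path is also settled: along the path the bonds change in one stage.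

How far have the bonds changed at that point? For this question, the charges are IAO charges and the bond orders are of Wiberg's kind, in the IAO basis, at B3LYP-D3(BJ)/def2-SVP. The calculation finds C1-N7 with a bond order of 0.37 at the transition state and C5-O6 with a bond order of 0.30. As a measure of progress, the two breaking bonds have made 73% of their change in bond order on average. The bonds that remain in the fragments can be read at the same point, where the calculation gives C1-C5 with a bond order of 2.47, O6-N9 with a bond order of 1.42 and N9-N7 with a bond order of 2.12. The charges at the two ends of the carbon-oxygen bond come out as a charge of -0.17 e on C5 and a charge of -0.27 e on O6.

The energies need a convention: what follows is electronic energy at ωB97M-V/def2-TZVP on geometries from B3LYP-D3(BJ)/def2-SVP in the gas phase wherever nothing else is named, with each barrier counted from the minimum at the reactant end of the path. For the climb the calculation gives a barrier of 73.7 kcal/mol in electronic energy above the minimum at the reactant end of the path at ωB97M-V/def2-TZVP//B3LYP-D3(BJ)/def2-SVP in the gas phase. For the whole step it gives a reaction energy of 41.9 kcal/mol in electronic energy between the minima at the two ends of the path at ωB97M-V/def2-TZVP//B3LYP-D3(BJ)/def2-SVP in the gas phase. At this level the step is uphill, so the guess that the products would be stable enough to pull it along does not hold.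

The guesses can now be taken one at a time. On the carbon-nitrogen distance: the blind forecast of 2.05 Å for C1-N7 at the transition state came out exactly right, which counts as a hit. On the carbon-oxygen distance: the forecast of 2.20 Å for C5-O6 came out 0.09 Å too long, which counts as a hit. On the place of the saddle point along the path: the blind forecast that the transition state would be central does not hold: the saddle point is late. On the height of the climb: the blind forecast of 32.0 kcal/mol for the barrier in electronic energy above the minimum at the reactant end of the path at ωB97M-V/def2-TZVP//B3LYP-D3(BJ)/def2-SVP in the gas phase came out 41.7 kcal/mol too low.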